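Shown `C[C:7]1=[CH:1]C[CH:6]=[CH:5]1.CCC[CH:2]=[O:9]>>CCC[C@@H:2]1[C@@H:6]2C[C@@H:1]([C:7](C)=[CH:5]2)[O:9]1`, the forecaster reasoned that the aldehyde would be unactivated, with a plain propyl chain on its carbonyl carbon and nothing on its oxygen. The step drawn here, read from left to right, is a hetero-Diels-Alder reaction of a diene with a heterodienophile. Partner A is `C[C:7]1=[CH:1]C[CH:6]=[CH:5]1`, which bears C1, C5, C6 and C7, and partner B is `CCC[CH:2]=[O:9]`, which bears C2 and O9.

What can be read off the drawing alone? In the five-membered ring of partner A the double bonds are C7-C1 and C6-C5, C7 carries the methyl group, and C1 and C6 are the ends of the diene. Two bonds form, C6-C2 and C1-O9, and the new ring is made up of C1, C7, C5, C6, C2 and O9. C2-O9 drops to a single bond, as do C7-C1 and C6-C5, while C5-C7 rises to a double bond.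

To the forecaster, the oxygen at C1 was a mismatch between the polarisation of the diene and that of the carbonyl group. The forecaster judged that this mismatch would give the barrier no help, and it expected the barrier to carry that cost. The forecaster thought the carbonyl carbon would be the electrophilic end. C6-C2 should therefore be the shorter of the two forming bonds, and C1-O9 should be the one where the oxygen only begins to bond. The forecaster reasoned that ring formation would release energy and pull the transition state toward the reactants. It argued that the barrier and the carbon-carbon bonding should pull the other way, and it concluded that the transition state would be central.

Each of those claims needs a number, and the distances come first. What separates the two carbon atoms at the saddle point? The optimised structure has a C6-C2 distance of 1.97 Å at the transition state. The forecast of 2.08 Å for C6-C2 came out 0.11 Å too long, which counts as a hit. And what separates oxygen from its carbon partner? The calculation places the pair at a C1-O9 distance of 2.10 Å. The forecast of 2.45 Å for C1-O9 came out 0.35 Å too long. A distance needs an end point to be read against, and the path supplies a C6-C2 distance of 1.57 Å at the product end of the path and a C1-O9 distance of 1.45 Å.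

How much bonding do those distances carry? By bond order is meant the Wiberg bond order in the IAO basis, by charge the IAO charge, at B3LYP-D3(BJ)/def2-SVP. The saddle point shows a bond order of 0.51 for C6-C2 at the transition state and a bond order of 0.32 for C1-O9. The bonds drawn double in the reactants show a bond order of 1.39 for C2-O9, a bond order of 1.39 for C7-C1 and a bond order of 1.32 for C6-C5, and the bond drawn single between the two double bonds of partner A shows a bond order of 1.43 for C5-C7. Set against the change each forming bond has to make, C6-C2 stands at 54% of its change in bond order, and C1-O9 stands at 35% of its change in bond order. C6-C2 is further along than C1-O9 at the transition state. The two forming bonds have made 44% of their change in bond order on average at the transition state, and the calculation reports a synchronicity of 0.79 at the transition state. On the look of the transition state, the blind forecast that the transition state would be central holds: this is a central transition state.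

Has charge passed between the two molecules by then? Partner A has given up 0.27 e of charge at the transition state, and partner B has taken up 0.27 e of charge at the transition state. At the atom that receives the oxygen, the path runs from a charge of -0.17 e on C1 at the reactant end of the path to a charge of 0.00 e on C1 at the transition state.

Now the energies, and the convention they need. Unless something else is named, an energy here is an electronic energy at ωB97M-V/def2-TZVP on geometries from B3LYP-D3(BJ)/def2-SVP in the gas phase and a barrier is counted from the separated molecules. The path computed for this step runs through the exo saddle point. Which pairing of frontier orbitals lies closer? The gap from the HOMO of partner A to the LUMO of partner B at B3LYP-D3(BJ)/def2-SVP, 5.1 eV, is smaller than the gap from the HOMO of partner B to the LUMO of partner A at B3LYP-D3(BJ)/def2-SVP, 6.5 eV. Where does the step end? Its two sides stand apart by a reaction energy of -11.4 kcal/mol in electronic energy between the separate, relaxed molecules of the two sides at ωB97M-V/def2-TZVP//B3LYP-D3(BJ)/def2-SVP in the gas phase. What does it cost to bend each molecule into shape? The electronic distortion energy of partner A at B3LYP-D3(BJ)/def2-SVP in the gas phase, 23.4 kcal/mol, is larger than that of partner B, 17.5 kcal/mol. What comes back once the two meet? The 23.4 kcal/mol of electronic energy to distort partner A, the 17.5 kcal/mol of electronic energy to distort partner B and the electronic interaction energy of -21.6 kcal/mol between them add up to the barrier of 19.3 kcal/mol in electronic energy above the separated molecules at B3LYP-D3(BJ)/def2-SVP in the gas phase. One question remains, the height of the climb at the reference level. The climb comes out as a barrier of 23.3 kcal/mol in electronic energy above the separated molecules at ωB97M-V/def2-TZVP//B3LYP-D3(BJ)/def2-SVP in the gas phase. The blind forecast of 32.0 kcal/mol for the barrier in electronic energy above the separated molecules at ωB97M-V/def2-TZVP//B3LYP-D3(BJ)/def2-SVP in the gas phase came out 8.7 kcal/mol too high.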